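`C[C:6](=[O:2])[CH:8](C)[N:4]=O>>C/[C:6]([O:2][N:4]=O)=[CH:8]/C`

As drawn, the starting molecule is a ketone whose neighbouring carbon carries a methyl group and a nitroso group. The product is an enol nitrite: the nitroso group now hangs on the former carbonyl oxygen, next to a carbon-carbon double bond. N4-O2 forms and C8-N4 breaks, and the reacting atoms make a ring of four atoms at the transition state.

In e, and in the order reactant end of the path, transition state, product end, the labelled atoms bear these IAO charges, at B3LYP-D3(BJ)/def2-SVP: N4 0.09, 0.23, 0.24; C8 -0.08, -0.16, -0.16; C6 0.38, 0.27, 0.19; O2 -0.37, -0.46, -0.28.

C6 is the carbonyl carbon of the ketone, bonded to a methyl group, to O2 and to C8; the largest shift toward negative charge among the labelled atoms on the way to the transition state is C6's: 0.11 e.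

N4 is the nitrogen of the nitroso group, doubly bonded to its own oxygen and attached to C8 in the starting molecule; the largest shift toward positive charge among the labelled atoms on the way to the transition state is N4's: 0.14 e.

The Wiberg bond orders (IAO basis, at B3LYP-D3(BJ)/def2-SVP) of the bonds that change, again at the reactant end of the path, the transition state and the product end: N4-O2 0.03, 0.43, 0.98; C8-N4 0.95, 0.25, 0.03; C8-C6 0.91, 1.44, 1.83; C6-O2 1.89, 1.25, 0.97.

C8-N4 ties the nitroso group to the carbon beside the carbonyl group, and N4-O2 is the link to the carbonyl oxygen drawn in the product; at the transition state C8-N4, which breaks, has gone through 77% of its change in bond order, the most among the bonds that form or break, and N4-O2, which forms, through 42%, the least.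

A synchronicity of 1 would mean that the bonds that form or break (N4-O2 and C8-N4) have all gone through the same share of their change in bond order at the transition state; it is 0.71, and the bonds that only change their order are not counted in it.

Added up over the changing bonds that end at one atom, the Wiberg orders at the reactant end of the path, at the transition state and at the product end come to: C6 (C8-C6 and C6-O2): 2.80, 2.69, 2.80, lowest at the transition state; N4 (N4-O2 and C8-N4): 0.98, 0.68, 1.01, lowest at the transition state.

For the passage of the nitroso group from carbon C8 to oxygen O2 the calculation gives a barrier of 37.5 kcal/mol in electronic energy above the minimum at the reactant end of the path at ωB97M-V/def2-TZVP//B3LYP-D3(BJ)/def2-SVP in the gas phase.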